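`CS[c:7]1o[cH:5][cH:3][cH:6]1.N#C[C:2]#[C:1]C#N`

A methylthio group sits on C7 of the furan `CS[c:7]1o[cH:5][cH:3][cH:6]1`, the ring carbon joined to the ring oxygen and to C6. The other ring carbon bound to oxygen, C5, carries one hydrogen, as do C3 and C6, the two carbons that lie between C5 and C7. In `N#C[C:2]#[C:1]C#N` the triple bond C2-C1 has a cyano group on each of its two carbons. The step as drawn leads to `CS[C@@:7]12O[C@@H:5]([CH:3]=[CH:6]1)[C:1](C#N)=[C:2]2C#N`.

The step drawn here, read from left to right, is a Diels-Alder reaction with an alkyne as the dienophile.

Two new carbon-carbon bonds form in this step: C7-C2 joins the furan carbon bearing the methylthio group to one alkyne carbon, and C5-C1 joins the furan carbon bearing hydrogen to the other. With the furan written with localised double bonds, C7-C6 and C3-C5 are its two double bonds, and the bond between C6 and C3 is single. C7-C6 drops to a single bond, C3-C5 drops to a single bond, and C6-C3 rises to a double bond. In the alkyne, C2-C1 drops from a triple to a double bond. The ring oxygen stays bonded to both C7 and C5.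

New in the product is a six-membered carbocycle of C7, C6, C3, C5, C1 and C2, bridged across C7 and C5 by that oxygen. C7 now bears the methylthio group, the oxygen, C6 and C2; C5 bears hydrogen, the oxygen, C3 and C1. Both are stereocentres as drawn. The two cyano groups remain on C1 and C2, which now share a carbon-carbon double bond.

Counted from the separated molecules: electronic energies, gas phase, geometries from B3LYP-D3(BJ)/def2-SVP throughout. This step's barrier is 9.8 kcal/mol at B3LYP-D3(BJ)/def2-SVP and 12.0 kcal/mol at B3LYP-D3(BJ)/def2-TZVP: it moves by +2.2 kcal/mol. Its class, 78 steps computed alike, has a median of +2.5 kcal/mol for that change, with eight of ten from +1.6 kcal/mol to +3.1 kcal/mol: this step lies inside that span. In eight of ten or more of these steps the class's median, added to the barrier at B3LYP-D3(BJ)/def2-SVP, gave the barrier at B3LYP-D3(BJ)/def2-TZVP to within 0.9 kcal/mol: on a next step of the class computed alike allow for that much. For this step the sum is 12.3 kcal/mol and the barrier at B3LYP-D3(BJ)/def2-TZVP 12.0 kcal/mol: 0.3 kcal/mol apart, within the allowance.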